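Notes to self, reading the drawing first: `C[C:5](=[O:4])/[CH:3]=[C:6](/c1cc(F)cc(F)c1)[CH3:2]>>C/[C:5]([OH:4])=[CH:3]/[C:6](c1cc(F)cc(F)c1)=[CH2:2]`. C6 carries the difluorophenyl ring and the methyl carbon C2, which holds H2. C3 bears one hydrogen and joins C6 to C5. C5 holds the carbonyl oxygen O4 and a second methyl group. The H2-C2 bond breaks and the H2-O4 bond forms. C2-C6 rises to a double bond, C3-C5 rises to a double bond, C6-C3 drops to a single bond and C5-O4 drops to a single bond.

As drawn, from left to right, this step is a [1,5] sigmatropic shift of hydrogen from a methyl group, cis to the carbonyl group, to the oxygen of an enone or enal, giving a dienol.

How high should this go, judging from the structures alone? The forecaster pictured a concerted shift. The forecaster reasoned that the carbon-hydrogen bond would be substantially broken at the top and that the oxygen-hydrogen bond would be only partly formed. The forecaster judged the carbonyl oxygen a modest acceptor. The forecaster thought the methyl hydrogens only weakly activated by the adjacent alkene. So the forecaster expected no particular lowering of the barrier. The forecaster assumed that a carbonyl group would be intrinsically more stable than an enol. It expected the extended diene of the product to compensate only in part. The step should be uphill.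

One convention first: unless something else is named, an energy here is an electronic energy at ωB97M-V/def2-TZVP on geometries from B3LYP-D3(BJ)/def2-SVP in the gas phase and a barrier is counted from the reactant at its lowest located minimum. The calculation gives a barrier that comes to 28.9 kcal/mol above the reactant at its lowest located minimum, in electronic energy at ωB97M-V/def2-TZVP//B3LYP-D3(BJ)/def2-SVP in the gas phase. The blind forecast of 37.0 kcal/mol for the barrier in electronic energy above the reactant at its lowest located minimum at ωB97M-V/def2-TZVP//B3LYP-D3(BJ)/def2-SVP in the gas phase turned out 8.1 kcal/mol too high.

Now the same saddle point in other kinds of energy. With the zero-point term included, the calculation finds a barrier that comes to 26.2 kcal/mol above the reactant at its lowest located minimum, in electronic energy with zero-point energy at ωB97M-V/def2-TZVP//B3LYP-D3(BJ)/def2-SVP in the gas phase. The enthalpy of activation is the difference in enthalpy between the transition state and the reactant, with zero-point and thermal energy included. For this quantity the saddle point has a barrier that comes to 25.5 kcal/mol above the reactant at its lowest located minimum, in enthalpy at ωB97M-V/def2-TZVP//B3LYP-D3(BJ)/def2-SVP in the gas phase. Moving on to free energy, the harmonic treatment yields a barrier that comes to 27.3 kcal/mol above the reactant at its lowest located minimum, in free energy (harmonic, 1 atm) at ωB97M-V/def2-TZVP//B3LYP-D3(BJ)/def2-SVP in the gas phase. Treating the low modes separately yields a barrier that comes to 27.0 kcal/mol above the reactant at its lowest located minimum, in free energy (low modes after Grimme, 1 atm) at ωB97M-V/def2-TZVP//B3LYP-D3(BJ)/def2-SVP in the gas phase. Changing the standard state gives a barrier that comes to 27.3 kcal/mol above the reactant at its lowest located minimum, in free energy (harmonic, 1 M) at ωB97M-V/def2-TZVP//B3LYP-D3(BJ)/def2-SVP in the gas phase and a barrier that comes to 27.0 kcal/mol above the reactant at its lowest located minimum, in free energy (low modes after Grimme, 1 M) at ωB97M-V/def2-TZVP//B3LYP-D3(BJ)/def2-SVP in the gas phase.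

What about another starting point for the count? Taking the path's own reactant end as the zero leaves a barrier that comes to 28.9 kcal/mol above the minimum at the reactant end of the path, in electronic energy at ωB97M-V/def2-TZVP//B3LYP-D3(BJ)/def2-SVP in the gas phase.

Now the destination, the dienol. The path ends with a reaction energy that comes to 8.6 kcal/mol between the minima at the two ends of the path, in electronic energy at ωB97M-V/def2-TZVP//B3LYP-D3(BJ)/def2-SVP in the gas phase. The calculation also has a reaction energy that comes to 9.2 kcal/mol between the reactant and the product, each at its lowest located minimum, in electronic energy at ωB97M-V/def2-TZVP//B3LYP-D3(BJ)/def2-SVP in the gas phase. It further shows a reaction energy that comes to 10.1 kcal/mol between the minima at the two ends of the path, in electronic energy at B3LYP-D3(BJ)/def2-SVP in the gas phase. On the energy of the step, the blind forecast of 9.0 kcal/mol for the reaction energy in electronic energy between the reactant and the product, each at its lowest located minimum at ωB97M-V/def2-TZVP//B3LYP-D3(BJ)/def2-SVP in the gas phase turned out 0.2 kcal/mol too low, which counts as a hit.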